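The ethyl member is drawn as `CC[C:9](C)(C)[C:7](=O)[N:4]=[N+:2]=[N-:6]>>CC[C:9](C)(C)[N:4]=[C:7]=O.[N:2]#[N:6]`, and the chloro member as `C[C:9](C)(Cl)[C:7](=O)[N:4]=[N+:2]=[N-:6]>>C[C:9](C)(Cl)[N:4]=[C:7]=O.[N:2]#[N:6]`. The pair shown is made of two reactions of a single class: each time, from left to right as drawn, a Curtius rearrangement.

Both members share one labelled framework and one pattern of bond change. On the left-hand side of each stands a single molecule, an acyl azide, in which the carbon C9 is bonded to the carbonyl carbon C7, C7 to N4, N4 to N2, and N2 to N6. On the right-hand side of each stand two molecules, an isocyanate and molecular nitrogen. The right-hand side has one new bond, C9-N4. Two bonds of the left-hand side are gone: C9-C7 and N4-N2. C7-N4, a single bond on the left-hand side, rises to a double bond, and N2-N6, drawn as a double bond on the left-hand side, is a triple bond in the molecular nitrogen on the right-hand side. One group is changed between the two reactions: C9 bears an ethyl group in the ethyl member and a chlorine atom in the chloro member. C9 is itself an atom whose bonds change, and the group stands directly on it on both sides. On the left-hand side, C9 with this group is joined to C7; on the right-hand side, it is joined to N4.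

The four reaction energies are electronic energies, computed for the gas phase; lower means further towards the negative; at 1.0 kcal/mol or less apart, two reaction energies are too close to call; at neither level is a structure relaxed again: reactants and products stand as optimised at B3LYP-D3(BJ)/def2-SVP; one definition serves both members: right-hand side less left-hand side, taken between the separate, relaxed molecules of the two sides. Taken at B3LYP-D3(BJ)/def2-SVP, the reaction energy is -45.9 kcal/mol in the ethyl member's case and -47.1 kcal/mol in the chloro member's; the chloro member's reaction energy is the lower of the two, by 1.2 kcal/mol. At B3LYP-D3(BJ)/def2-TZVP the reaction energy of the ethyl member is -51.2 kcal/mol and that of the chloro member -52.3 kcal/mol: a difference of 1.1 kcal/mol, and the chloro member lies lower. Subtracting the ethyl member's reaction energy from the chloro member's gives the energy of a formal exchange: the chloro member's reaction forwards, the ethyl member's backwards. The shifts from B3LYP-D3(BJ)/def2-SVP to B3LYP-D3(BJ)/def2-TZVP are -5.3 kcal/mol (the ethyl member) and -5.2 kcal/mol (the chloro member); the difference between the two changes by 0.1 kcal/mol, from -1.2 kcal/mol to -1.1 kcal/mol. For this class the count runs over 297 pairs, which draw on 203 reactions: this change of level shifts a reaction energy by 4.9 kcal/mol and the difference within a pair by 0.2 kcal/mol, median sizes; in eight pairs out of ten the difference changes by at most 0.5 kcal/mol; 148 pairs can be ranked at B3LYP-D3(BJ)/def2-SVP, and at B3LYP-D3(BJ)/def2-TZVP the ranking is unchanged in 136, reversed in none and lost, as too close, in 12; the pairs counted for the class include this pair. Looking ahead to the next pair of this class, the difference at B3LYP-D3(BJ)/def2-TZVP can be put equal to the one at B3LYP-D3(BJ)/def2-SVP, a rule that is off by 0.5 kcal/mol or less eight times out of ten; the lower member stays the lower in 136 of 148 pairs that can be ranked; single reaction energies are shifted at least twice as much, 4.9 kcal/mol against 0.2 kcal/mol in the median; whether either level is right in itself, these counts do not say. In this pair the difference changes by 0.1 kcal/mol, within the rule's 0.5 kcal/mol; the chloro member stays the lower member, at B3LYP-D3(BJ)/def2-SVP and at B3LYP-D3(BJ)/def2-TZVP.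

How often such an estimate holds was counted on some computed cases of the class; for further cases it may hold less often.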